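Notes on this ring, read off the drawing before anything else. `O=[S:5]1(=O)[CH2:3][CH:9]=[CH:2][C@H:8]1Oc1ccccc1` is a five-membered ring: S5, C3, C9, C2, C8, counted round. S5 carries two oxygens and is bonded to C3 and C8. C3 is a plain methylene. C8 is the carbon with the substituent: a phenoxy group sits on it, beside one hydrogen, and it is the ring's one stereocentre. C9 and C2 hold the ring's double bond, with C9 joined to C3 and C2 joined to C8.

Now what has to change. C3-S5 breaks and C8-S5 breaks, and sulfur dioxide leaves as its own molecule. The four carbons remain as a diene: C3-C9 rises to a double bond, C2-C8 rises to a double bond, and C9-C2 drops to a single bond. C3 ends as the bare methylene end of the chain, C8 as the end that carries the oxygen. The bond from C8 to the phenoxy oxygen stands on neither list of changes.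

The two paths share this list of bonds word for word, and both start from the same reactant. The fork lies in the geometry of the double bond between C2 and C8. One path ends in the E-alkene `C=C/C=C/Oc1ccccc1`, the other in the Z-alkene `C=C/C=C\Oc1ccccc1`. The E-alkene path is `O=[S:5]1(=O)[CH2:3][CH:9]=[CH:2][C@H:8]1Oc1ccccc1>>O=[S:5]=O.c1ccc(O/[CH:8]=[CH:2]/[CH:9]=[CH2:3])cc1`; the Z-alkene path is `O=[S:5]1(=O)[CH2:3][CH:9]=[CH:2][C@H:8]1Oc1ccccc1>>O=[S:5]=O.c1ccc(O/[CH:8]=[CH:2]\[CH:9]=[CH2:3])cc1`.

From these structures alone, one would expect the difference to come from how C8 turns as its bond to sulfur goes. The forecaster reasoned that the phenoxy group would rotate away from the chain on the way to the E-alkene and toward it on the way to the Z-alkene. It thought that an inward-turning phenoxy group would be pushed at the C3 hydrogens and the departing sulfur dioxide. Outward rotation should leave the group free of that push. The forecaster argued that the oxygen lone pairs would interact unfavourably with the breaking bond if they pointed inward. It also expected that the cis arrangement of phenoxy and vinyl in the Z-alkene would carry an energy penalty, part of which should reach the barrier. The forecaster expected that the E-alkene path would have the lower barrier, and it guessed a definite size for the gap.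

Unless something else is named, an energy here is an electronic energy at ωB97M-V/def2-TZVP on geometries from B3LYP-D3(BJ)/def2-SVP in the gas phase, and a barrier is counted from the reactant at its lowest located minimum. For the two barriers side by side, the blind forecast that the E-alkene path would have the lower barrier holds: the barrier in electronic energy above the reactant at its lowest located minimum at ωB97M-V/def2-TZVP//B3LYP-D3(BJ)/def2-SVP in the gas phase on the E-alkene path, 26.3 kcal/mol, is lower than that on the Z-alkene path, 29.9 kcal/mol. The blind forecast of 4.0 kcal/mol for the gap by which the E-alkene path would lie below the other, both barriers taken in electronic energy above the reactant at its lowest located minimum at ωB97M-V/def2-TZVP//B3LYP-D3(BJ)/def2-SVP in the gas phase, came out 0.4 kcal/mol too large, which counts as a hit. The E-alkene path is favoured over the Z-alkene path, of the paths computed, and the barrier in electronic energy above the reactant at its lowest located minimum at ωB97M-V/def2-TZVP//B3LYP-D3(BJ)/def2-SVP in the gas phase of the Z-alkene path lies 3.6 kcal/mol above that of the E-alkene path.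

Now the transition states. By bond order is meant the Wiberg bond order in the IAO basis, by charge the IAO charge, at B3LYP-D3(BJ)/def2-SVP. I want two things there: how far the bonds to sulfur have come, and where the two paths part. Where does each saddle point stand on its way from reactant to products? The transition state is central in both paths. Then the two carbon-sulfur bonds, the ones this whole step is about. On the E-alkene side, at the E-alkene transition state, C3-S5 is less advanced than C8-S5. The two paths are about the same in the share of its change in bond order that C3-S5 has made, the share of its change in bond order that C8-S5 has made, the charge on C3 and the charge on S5, all at the transition state.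

What remains is C8, the carbon that holds the phenoxy group and one end of the double bond that separates E from Z. The charge there comes to 0.05 e on C8 at the E-alkene transition state and 0.03 e on C8 at the Z-alkene transition state.

Next, the far side of the step, with sulfur dioxide and the diene apart: the reaction energy in electronic energy between the separate, relaxed molecules of the two sides at ωB97M-V/def2-TZVP//B3LYP-D3(BJ)/def2-SVP in the gas phase on the E-alkene path, 12.0 kcal/mol, and that on the Z-alkene path, 11.7 kcal/mol, are about the same.

One more pair of barriers belongs in these notes. The barrier in electronic energy above the reactant at its lowest located minimum at B3LYP-D3(BJ)/def2-SVP in the gas phase on the E-alkene path, 12.2 kcal/mol, is lower than that on the Z-alkene path, 17.1 kcal/mol.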